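We start at the reactant end of the path, where the structures are those on the left of the arrow: `C/[N:1]=[N+:6](\C)[N-:8]C(=O)C(F)(F)F.CC(C)[C:4]#[CH:9]>>CC(C)[C:4]1=[CH:9][N:8](C(=O)C(F)(F)F)[N:6](C)[N:1]1C`. As drawn, from left to right, this step is a 1,3-dipolar cycloaddition of an azimine to an alkyne.

Let us go through the drawing at the board. On the left stand two molecules. One is a chain of three nitrogens. N1 carries a methyl group and is drawn with a double bond to N6. N6 carries a methyl group as well, along with a formal positive charge. N8 carries a formal negative charge and the trifluoroacetyl group, joined through its carbonyl carbon. The other molecule is an alkyne: C4 carries the isopropyl group, C9 carries a hydrogen, and a triple bond joins the two.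

On the right the drawing has a five-membered ring.

Now we read the two sides against each other. Two bonds form, N1-C4 and N8-C9. N1-N6 drops to a single bond. C4-C9 is triple on the left and double on the right. The formal charges on N6 and N8 are gone on the right. So C4, the carbon with the isopropyl group, ends up on N1, and C9, the carbon with the hydrogen, ends up on N8, the nitrogen with the trifluoroacetyl group.

We agree on our terms as we walk the path: what follows is electronic energy at B3LYP-D3(BJ)/def2-SVP in the gas phase wherever nothing else is named, with each barrier counted from the complex of the two partners. Likewise, bond orders are Wiberg bond orders in the IAO basis.

Where does the transition state lie, and where do N1, C4, N8 and C9 stand there? At 42% of the stretch of the path in which the bonds change the electronic energy at B3LYP-D3(BJ)/def2-SVP in the gas phase is 16.3 kcal/mol above the complex of the two partners, with N1-C4 at 2.15 Å (bond order 0.35), N8-C9 at 2.15 Å (0.31). In the calculation, the climb to this point comes out as a barrier in electronic energy above the complex of the two partners at B3LYP-D3(BJ)/def2-SVP in the gas phase that comes to 16.3 kcal/mol. Beside it stands a barrier in electronic energy above the complex of the two partners at ωB97M-V/def2-TZVP//B3LYP-D3(BJ)/def2-SVP in the gas phase that comes to 20.2 kcal/mol.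

Is this transition state early or late? Judged by how far the bond changes have come, the transition state is early.

How do the two new bonds stand against each other at the transition state? At the transition state, N1-C4 and N8-C9 are about equally far along.

Do N1-C4 and N8-C9 change together, or one after the other? Along the path N1-C4 and N8-C9 change together. N1-C4 reaches half of its change at 55% of the stretch of the path in which the bonds change, and N8-C9 reaches half of its change at 56% of that stretch.

How many stages does this path run in? The path runs in one stage.

We turn our eyes once more to N1 and C4, and to N8 and C9. For these four atoms the calculation has it that at 98% of the stretch of the path in which the bonds change the electronic energy at B3LYP-D3(BJ)/def2-SVP in the gas phase is 31.1 kcal/mol below the complex of the two partners, with N1-C4 at 1.45 Å (bond order 1.07), N8-C9 at 1.52 Å (0.94). At 98% of that stretch the path is not yet at its end: the energy there lies 16.6 kcal/mol above the minimum at the product end of the path. For this step the calculation gives a reaction energy in electronic energy between the minima at the two ends of the path at B3LYP-D3(BJ)/def2-SVP in the gas phase that comes to -47.7 kcal/mol.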